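The alkene `[CH2:5]=[CH:6]c1ccsc1` carries a thiophene ring on C6, while its other end, C5, is a methylene end with two hydrogens. That ring is made of four carbons and one sulfur, and the vinyl group hangs on a ring carbon that has no bond to the sulfur. The peracid `[O:10]=[C:1]([O:8][OH:7])C(F)(F)F` has a trifluoromethyl group on its carbonyl carbon C1, and C1 also holds the doubly bonded O10 and the peroxide chain. That chain runs from C1 through O8 to O7, and O7 carries H7 at its end. The step as drawn is `c1cc([CH:6]=[CH2:5])cs1.FC(F)(F)[C:1](=[O:10])[O:8][OH:7]>>c1cc([C@H:6]2[CH2:5][O:7]2)cs1.FC(F)(F)[C:1]([OH:10])=[O:8]`. As drawn, from left to right, this step is an epoxidation of an alkene by a peracid (the Prilezhaev reaction).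

Read from left to right, O7 leaves the peracid and ends up on the alkene. On the alkene side C5-O7 forms and C6-O7 forms, and C5-C6 drops to a single bond. O7 gives up both of its old bonds: O7-O8 breaks and O7-H7 breaks. H7 stays on the peracid side and goes across to the carbonyl oxygen, where the new bond H7-O10 forms. On that side C1-O10 drops to a single bond and O8-C1 rises to a double bond. The trifluoromethyl group and the bonds of the thiophene ring stay as drawn.

What is new in `c1cc([C@H:6]2[CH2:5][O:7]2)cs1` is an epoxide, a ring of three atoms, with the thiophene ring on one of its carbons. C6 is drawn there as a stereocentre. The peracid has become the carboxylic acid `O=C(O)C(F)(F)F`.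

Counted from the separated molecules: electronic energies, gas phase, geometries from B3LYP-D3(BJ)/def2-SVP throughout. +0.1 kcal/mol: by so much this step's barrier moves from B3LYP-D3(BJ)/def2-SVP, 5.7 kcal/mol, to B3LYP-D3(BJ)/def2-TZVP, 5.8 kcal/mol. For that change the class's median is +1.9 kcal/mol over 176 steps computed alike; eight of ten lie between +0.8 kcal/mol and +3.0 kcal/mol; this step lies under the lower end of that span. What to allow for on a next step of this class computed alike: 1.1 kcal/mol around the barrier at B3LYP-D3(BJ)/def2-SVP with the class's median added, as in eight of ten or more of these steps. This step's own sum, 7.6 kcal/mol, misses its barrier at B3LYP-D3(BJ)/def2-TZVP by 1.8 kcal/mol: more than the allowance; with nothing added the two barriers lie 0.1 kcal/mol apart; this step is itself among the 176 steps counted.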